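`C[C:5]1=[C:7](c2ccccc2F)[CH2:6][C:8](=[O:9])[CH2:4]1>>C[C:5]([C:7](c1ccccc1F)=[CH2:6])=[CH2:4].[C-:8]#[O+:9]`

`C[C:5]1=[C:7](C2CCCC2)[CH2:6][C:8](=[O:9])[CH2:4]1>>C[C:5]([C:7](C1CCCC1)=[CH2:6])=[CH2:4].[C-:8]#[O+:9]`

Each of the two reactions drawn here, read from left to right, is a cheletropic loss of carbon monoxide from a cyclic ketone to a diene.

Both reactions start from the same kind of five-membered ring. C8 carries the carbonyl oxygen O9 and stands between two methylene carbons, C4 and C6. C4 is bonded to C5 and C6 to C7, and C5 and C7 share the ring's carbon-carbon double bond. C5 bears a methyl group in both molecules. In both reactions C6-C8 and C4-C8 break, and no bond forms between atoms that were apart. C6-C7 and C5-C4 each rise to a double bond and C8-O9 rises to a triple bond, while C7-C5 drops to a single bond. The one group that is changed sits on C7. In the 2-fluorophenyl member it is a benzene ring with fluorine on the carbon next to the point of attachment; in the cyclopentyl member it is a saturated five-membered ring joined through one of its carbons. C7 is the neighbour of C6, an end of a breaking bond, and is itself bonded to neither C4 nor C8. Each reaction gives two products: carbon monoxide, made of C8 and O9, and an open-chain diene with methylene ends C4 and C6, its methyl group on C5 and the changed group on C7.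

The geometries come from B3LYP-D3(BJ)/def2-SVP for both kinds of energy, the harmonic frequencies from the same level; at 1.0 kcal/mol or less a gap counts as too close to call; every barrier below is computed at B3LYP-D3(BJ)/def2-SVP in the gas phase; a barrier means, for both members, the height above the reactant at its lowest located minimum; for the free energies every molecule counts as an ideal gas at 1 atm and 298.15 K.

In electronic energy the barrier is 55.8 kcal/mol for the 2-fluorophenyl member and 56.4 kcal/mol for the cyclopentyl member: 0.6 kcal/mol apart, and so too close to call.

The barriers in free energy are 53.2 kcal/mol for the 2-fluorophenyl member and 54.3 kcal/mol for the cyclopentyl member; the gap is 1.1 kcal/mol, and the lower barrier is the 2-fluorophenyl member's.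

From electronic energy to free energy the 2-fluorophenyl member's barrier moves by -2.6 kcal/mol and the cyclopentyl member's by -2.1 kcal/mol; the gap between the two, counted as the cyclopentyl member's barrier less the 2-fluorophenyl member's, changes from +0.6 kcal/mol to +1.1 kcal/mol, by 0.5 kcal/mol.

For the 320 pairs counted in this class, which 264 reactions make up, the same change of the kind of energy moves a barrier by 3.0 kcal/mol in the median and a pair's gap by 0.3 kcal/mol, sizes without sign; eight of ten gaps move by 0.8 kcal/mol or less; 131 of the pairs have a gap that is called in electronic energy: in free energy the order is kept in 111 of these, turned round in none and too close to call in 20; the count holds this pair too.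

If a further pair of this class is in question, the gap in free energy is usually found within 0.8 kcal/mol of the gap in electronic energy; against a gap's 0.3 kcal/mol, a barrier's own median move is 3.0 kcal/mol: twice as much or more; how true the harmonic treatment is lies outside these numbers.

The gap of this pair moves by 0.5 kcal/mol, which lies within the 0.8 kcal/mol of eight in ten; and an order that cannot be called in electronic energy is called in free energy: the lower barrier is the 2-fluorophenyl member's.

How often such an estimate holds was counted on some computed cases of the class; for further cases it may hold less often.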